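The isopropyl member: `CC(C)[BH-:4](C(C)C)[N+:6](C)=[CH2:8]>>CC(C)[B:4](C(C)C)[N:6](C)[CH3:8]`

The 2-furyl member: `C[N+:6]([BH-:4](c1ccco1)c1ccco1)=[CH2:8]>>C[N:6]([B:4](c1ccco1)c1ccco1)[CH3:8]`

Read from left to right, both reactions drawn here are of one class: each is a hydride shift from boron to carbon in the Lewis adduct of a borane and an imine.

One change between the two structures: the pair of groups on B4. In the isopropyl member B4 carries two isopropyl groups, each attached through its central carbon. In the 2-furyl member B4 carries two 2-furyl groups, each attached through the ring carbon next to the oxygen. Worth noting for later: a 2-furyl group is a five-membered ring with one oxygen. The rest of the drawing is shared. Each reactant has B4 bonded to H4, to N6 and to the two varied groups, with a formal minus charge on B4. N6 has a formal plus charge, carries one methyl group and is double-bonded to C8, a methylene end. In both members the B4-H4 bond breaks, H4-C8 forms, and C8-N6 drops to a single bond. So the varied groups sit directly on B4, the boron end of the bond that breaks, and C8, two bonds away from B4 through N6, is where the hydride lands. C8 ends as a second methyl group on N6, and the formal charges are gone. Each product is a neutral molecule with three-coordinate B4 bearing a dimethylamino group through N6, plus the two isopropyl groups in the isopropyl member and the two 2-furyl groups in the 2-furyl member.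

Both media use one set of geometries, optimised in the gas phase; all barriers here are electronic energies from one level, B3LYP-D3(BJ)/def2-SVP; for either member a barrier is the height above the reactant at its lowest located minimum; two barriers that lie 1.0 kcal/mol or less apart count as too close to call.

In the gas phase the calculation gives 28.8 kcal/mol for the isopropyl member and 33.0 kcal/mol for the 2-furyl member: the two lie 4.2 kcal/mol apart, and the isopropyl member has the lower barrier.

For the isopropyl member the barrier in a conductor-like polarizable continuum model of acetonitrile is 31.6 kcal/mol, for the 2-furyl member it is 35.0 kcal/mol; between the two lies a gap of 3.4 kcal/mol, the isopropyl member being the lower.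

The isopropyl member's barrier moves by +2.8 kcal/mol from the gas phase to the conductor-like model of acetonitrile, the 2-furyl member's by +2.0 kcal/mol; the gap, the 2-furyl member's barrier less the isopropyl member's, goes from +4.2 kcal/mol to +3.4 kcal/mol: a move of 0.8 kcal/mol.

Taking the counted pairs of the class together, 115 pairs of 80 reactions, a gap moves by 0.5 kcal/mol in the median where a barrier moves by 2.7 kcal/mol (sizes alone), and by 1.0 kcal/mol or less in eight pairs of ten; of the 75 pairs whose gap is called in the gas phase, the order in the conductor-like model of acetonitrile is the same in 65, the reverse in none and too close to call in 10; this pair is among those counted.

Where a further pair of the class comes in, what the gap is in the gas phase serves as the estimate in the conductor-like model of acetonitrile, and eight of ten stay within 1.0 kcal/mol of that; a single barrier is another matter: its median move, 2.7 kcal/mol, is at least twice the gap's, 0.5 kcal/mol; these numbers leave aside how near the continuum model comes to the truth.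

With 0.8 kcal/mol, the move of this pair's gap lies within the allowance of 1.0 kcal/mol; the order of the two holds, with the isopropyl member the lower in the gas phase as in the conductor-like model of acetonitrile.

How often such an estimate holds was counted on some computed cases of the class; for further cases it may hold less often.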